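`C[c:4]1c(n[n:3]([c:1]1-[c:8]1[c:7](F)cc(c[cH:2]1)F)[CH3:5])C(=O)Nc1nc(C)ccc1`
`OC(c1c[c:14]([n:12](-[c:13]2[c:10](c(cc[cH:9]2)C(C)C)[F:16])[c:18]1[CH3:17])[CH3:11])=O`

We begin with a pyrazole ring whose carbon C1 is joined by a single bond to C8 of a benzene ring: this is case A, `C[c:4]1c(n[n:3]([c:1]1-[c:8]1[c:7](F)cc(c[cH:2]1)F)[CH3:5])C(=O)Nc1nc(C)ccc1`. Beside it on the board we put a pyrrole ring whose nitrogen N12 is joined by a single bond to C13 of a benzene ring: this is case B, `OC(c1c[c:14]([n:12](-[c:13]2[c:10](c(cc[cH:9]2)C(C)C)[F:16])[c:18]1[CH3:17])[CH3:11])=O`. Both geometries and energies were computed with a neural network potential, OrbMol v2. We look first at what the drawings share at the moving part: each joins a five-membered ring to a six-membered ring by one bond, and each axis has four ring atoms beside it. The step, each time, is the passage of two joined aromatic rings through one plane. What differs there is the end of the axis on the five-membered ring, a ring carbon in case A and a ring nitrogen in case B. One neighbouring methyl group in case A also stands on a ring nitrogen, whereas both in case B stand on ring carbons.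

Let us take case A first and mark its neighbours. Next to the axis of case A, C7 bears a fluorine, C2 bears a hydrogen, N3 bears a methyl group and C4 bears a methyl group. Now we walk the benzene ring round the axis on the board. Going through the plane brings N3 of case A past C2 and C4 past C7. The angle between the two ring planes of case A reads 0° at the saddle, against about 60° before the turn and about 60° after the turn. At the transition state, where N3 of case A meets C2, H5···H2 is down to 1.97 Å.

We turn to case B and mark its neighbours in the same way. Of the four atoms beside the axis of case B, C18 bears a methyl group, C14 bears a methyl group, C9 bears a hydrogen and C10 bears a fluorine. Again we walk the benzene ring round, this time on an axis that starts at the ring nitrogen. Going through the plane brings C14 of case B past C9 and C18 past C10. The twist of one ring against the other of case B is about 75° before the turn, 5° in the transition state and about 75° after the turn. At the saddle point the dihedral angle C14-N12-C13-C10 of case B comes to -177°. N12-C13 of case B goes from 1.42 Å before the turn to 1.45 Å at the transition state and to 1.42 Å after the turn, and the angle C14-N12-C13 of case B moves from 125° through 123° at the saddle to 125°. At the saddle point, where C14 of case B meets C9, H11···H9 is down to 1.84 Å. Where C18 of case B passes C10, H17···F16 closes to 2.22 Å at the saddle.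

With the geometry on the board, we note where these numbers come from. The potential stands in for ωB97M-V in def2-TZVPD. What does each turn cost in energy? Values are gas-phase electronic energy, counted from the first minimum. We write down a barrier of 13.9 kcal/mol for case A and a 25.6 kcal/mol barrier for case B. A single starting conformer stands behind each barrier. The end minus the start of case A is 0.0 kcal/mol, too little to call one the lower, and the end minus the start of case B comes to 0.0 kcal/mol, and the two count as level. The barrier of case B is 11.7 kcal/mol higher than that of case A. On the board, the amide and its methyl-bearing pyridine ring belong to case A alone, and the carboxylic acid and the isopropyl group belong to case B alone. These molecules differ in more than the groups next to the axis. We stop here, with the passage through the plane drawn once for each molecule. A single transition state was found in each molecule, and others may exist.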